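Methyl member: `C[CH:5]=[N+:2]=[N-:3].Fc1cc(F)cc(C[C:6]#[CH:7])c1>>C[C@@H:5]1[N:2]=[N:3][CH:7]=[C:6]1Cc1cc(F)cc(F)c1`

Hydrogen member: `[CH2:5]=[N+:2]=[N-:3].Fc1cc(F)cc(C[C:6]#[CH:7])c1>>Fc1cc(F)cc(C[C:6]2=[CH:7][N:3]=[N:2][CH2:5]2)c1`

As drawn, from left to right, either reaction is a 1,3-dipolar cycloaddition of a diazo compound to an alkyne.

Both reactions use the same alkyne, and its reacting part is the terminal triple bond C6-C7. C7 carries a hydrogen, and C6 carries a methylene linked to a phenyl ring with two fluorine atoms, each meta to that methylene. As drawn, no bond of that aryl part changes. The other partner is a diazo compound in both members, with the chain C5, N2, N3, a formal positive charge on N2 and a formal negative charge on N3.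

Two bonds form in each reaction: C5-C6 and N3-C7. As drawn, no bond breaks. C5-N2 drops to a single bond, and C6-C7 drops to a double bond.

The one changed group sits on C5. In the methyl member, C5 carries a methyl group and a hydrogen; in the hydrogen member, C5 is a methylene end with two hydrogens. The varied group therefore stands directly on a reacting atom, one that gains a bond to C6.

Each product is a neutral ring of five atoms, running C5, N2, N3, C7, C6, with double bonds at N2-N3 and C6-C7. The aryl-bearing methylene stays on C6. C5 is the saturated ring carbon: a stereocentre bearing the methyl group in the methyl member's product, a ring methylene in the hydrogen member's.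

A barrier means, for both members, the height above the separated molecules; the geometries come from B3LYP-D3(BJ)/def2-SVP for both levels; every barrier below is an electronic energy in the gas phase; gaps of 1.0 kcal/mol or less are left uncalled.

The methyl member's barrier stands at 10.6 kcal/mol and the hydrogen member's at 13.3 kcal/mol at B3LYP-D3(BJ)/def2-SVP; the gap is 2.7 kcal/mol, and the lower barrier is the methyl member's.

The methyl member comes to a barrier of 13.9 kcal/mol at ωB97M-V/def2-TZVP, the hydrogen member to one of 16.7 kcal/mol: the two lie 2.8 kcal/mol apart, and the methyl member has the lower barrier.

With the change of level the methyl member's barrier moves by +3.3 kcal/mol and the hydrogen member's by +3.4 kcal/mol; the gap between the two, counted as the hydrogen member's barrier less the methyl member's, changes from +2.7 kcal/mol to +2.8 kcal/mol, by 0.1 kcal/mol.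

Over 327 counted pairs, made of 313 reactions of this class, by size, the median move is 3.5 kcal/mol for a barrier and 0.4 kcal/mol for a gap, and eight gaps of ten move by 1.1 kcal/mol or less; where the gap is called at B3LYP-D3(BJ)/def2-SVP, in 226 pairs, the order holds at ωB97M-V/def2-TZVP in 209, turns in 4 and is too close to call in 13; the count holds this pair too.

With a further pair of the class in view, the gap at B3LYP-D3(BJ)/def2-SVP stands for the gap at ωB97M-V/def2-TZVP, give or take 1.1 kcal/mol in eight cases of ten; a barrier by itself moves by 3.5 kcal/mol in the median, at least twice as far as a gap (0.4 kcal/mol); none of these numbers says how accurate either level is.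

This pair's own move of the gap, 0.1 kcal/mol, lies within the 1.1 kcal/mol of eight in ten; the pair's order holds: the methyl member has the lower barrier at B3LYP-D3(BJ)/def2-SVP and at ωB97M-V/def2-TZVP.

How often such an estimate holds was counted on some computed cases of the class; for further cases it may hold less often.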